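Begin at the reactant end of the path and trust only what is drawn. No bond has started to change here, and there are two separate molecules. One is `[CH:8]#[N+:9][NH-:3]`: C8 carries one hydrogen and is drawn with a triple bond to N9, which bears the positive formal charge, while N9 is joined to N3, which carries one hydrogen and the negative formal charge. The other is `C[C:7](C)=[CH:5]OC(F)(F)F`: C7 carries two methyl groups and is drawn with a double bond to C5, and C5 carries one hydrogen and a trifluoromethoxy group. The whole step as drawn is `[CH:8]#[N+:9][NH-:3].C[C:7](C)=[CH:5]OC(F)(F)F>>C[C:7]1(C)[CH:8]=[N:9][NH:3][C@@H:5]1OC(F)(F)F`. The step drawn here, read from left to right, is a 1,3-dipolar cycloaddition of a nitrile imine to an alkene.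

What the drawing demands is easily listed. Two bonds form: C8-C7 closes, and N3-C5 closes. The new ring has five atoms: C7, C8, N9, N3 and C5. C7-C5 drops to a single bond, and C8-N9 is drawn as a double bond on the product side. The drawing stops there: it shows connections, and it holds no distance and no energy.

Any number needs its terms stated: the setting, unless another is named: electronic energy, B3LYP-D3(BJ)/def2-SVP, the gas phase, with a barrier measured from the complex of the two partners. For the bonds, charges are IAO charges and bond orders are Wiberg bond orders in the IAO basis. A sceptic wants distances, so take the two pairs of atoms that must meet: C8 with C7, and N3 with C5. How far apart do these pairs stand at a point on the climb, and what is the energy there? At 24% of the stretch of the path in which the bonds change, the electronic energy at B3LYP-D3(BJ)/def2-SVP in the gas phase is 14.4 kcal/mol above the complex of the two partners, with C8-C7 at 2.36 Å (bond order 0.20), N3-C5 at 2.43 Å (0.18).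

Where does the transition state lie? 31% of the stretch of the path in which the bonds change lies before the transition state. Is it early or late, judged by the two forming bonds? At the transition state the two forming bonds stand, on average, at 26% of their change in bond order; under 40% counts as early and over 60% as late, so it is early; the per cent of the stretch measures something else, the place on the way. And how high does it stand above the complex? The calculation gives a barrier that comes to 14.9 kcal/mol in electronic energy above the complex of the two partners at B3LYP-D3(BJ)/def2-SVP in the gas phase. Checked at a second level, the step has a barrier that comes to 16.3 kcal/mol in electronic energy above the complex of the two partners at ωB97M-V/def2-TZVP//B3LYP-D3(BJ)/def2-SVP in the gas phase.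

Further along the stretch, how far apart do C8 and C7 stand, and N3 and C5, and where is the energy now? At 75% of the stretch of the path in which the bonds change, the electronic energy at B3LYP-D3(BJ)/def2-SVP in the gas phase is 20.3 kcal/mol below the complex of the two partners, with C8-C7 at 1.72 Å (bond order 0.87), N3-C5 at 1.92 Å (0.76). At 75% of that stretch the path is not yet at its end: the energy there lies 38.3 kcal/mol above the minimum at the product end of the path. The calculation finds a reaction energy that comes to -58.6 kcal/mol in electronic energy between the minima at the two ends of the path at B3LYP-D3(BJ)/def2-SVP in the gas phase.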